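Read from the drawing, `FC(F)(F)c1ccc(/[CH:4]=[CH:3]/[CH2:6][B:7]2OCCO2)cc1>>FC(F)(F)c1ccc([C@H:4]([CH:3]=[CH2:6])[B:7]2OCCO2)cc1` places boron B7, held in a five-membered ring with two oxygens, on the methylene carbon C6. C6 is joined to C3, and C3 is double-bonded to C4, which carries a benzene ring with a trifluoromethyl group at the para position. In the product B7 sits on C4, which now bears that ring, a hydrogen and a vinyl group made of C3 and C6. The B7-C4 bond forms, the B7-C6 bond breaks, C3-C4 drops to a single bond and C6-C3 rises to a double bond. The step drawn here, read from left to right, is a 1,3-borotropic shift of an allylboron compound.

The forecaster pictured boron bridging C4 and C6 at once. It reasoned that the two ring oxygens would donate lone-pair density into the empty orbital of boron. The forecaster concluded that the bridging geometry would be costly to reach. For the two ends of the step, the forecaster reasoned that the product would give up the conjugation of the aryl ring with the C3-C4 double bond. It expected boron on the benzylic carbon C4 to offset only part of that loss. The forecaster concluded that the branched product should lie above the linear reactant.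

How high the climb lies and where it ends are questions for the calculation. Barriers are counted from the reactant at its lowest located minimum; unless something else is named they are given in electronic energy, in the gas phase, at ωB97M-V/def2-TZVP//B3LYP-D3(BJ)/def2-SVP. The calculation finds a 40.4 kcal/mol barrier in electronic energy above the reactant at its lowest located minimum at ωB97M-V/def2-TZVP//B3LYP-D3(BJ)/def2-SVP in the gas phase. The blind forecast of 36.0 kcal/mol for the barrier in electronic energy above the reactant at its lowest located minimum at ωB97M-V/def2-TZVP//B3LYP-D3(BJ)/def2-SVP in the gas phase came out 4.4 kcal/mol too low.

The path has a starting point of its own, and from it the climb comes out as a 40.2 kcal/mol barrier in electronic energy above the minimum at the reactant end of the path at ωB97M-V/def2-TZVP//B3LYP-D3(BJ)/def2-SVP in the gas phase.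

The next variable is the level of theory. Keeping the structures of the saddle point and of the minima on both sides as B3LYP-D3(BJ)/def2-SVP gave them, the barrier in electronic energy above the reactant at its lowest located minimum in the gas phase is 41.8 kcal/mol at B3LYP-D3(BJ)/def2-SVP, 38.5 kcal/mol at M06-2X/6-311+G(d,p), 38.6 kcal/mol at PBE0-D3(BJ)/def2-TZVP, 41.4 kcal/mol at ωB97X-D/6-311+G(d,p) and 40.4 kcal/mol at ωB97M-V/def2-TZVP. Taking the geometry's own level as the reference, in electronic energy in the gas phase, the change from B3LYP-D3(BJ)/def2-SVP to M06-2X/6-311+G(d,p)//B3LYP-D3(BJ)/def2-SVP lowers the barrier, counted from the reactant at its lowest located minimum, by 3.3 kcal/mol. Next in the series, in electronic energy in the gas phase, the change from B3LYP-D3(BJ)/def2-SVP to PBE0-D3(BJ)/def2-TZVP//B3LYP-D3(BJ)/def2-SVP lowers the barrier, counted from the reactant at its lowest located minimum, by 3.2 kcal/mol. Finally, in electronic energy in the gas phase, the change from B3LYP-D3(BJ)/def2-SVP to ωB97X-D/6-311+G(d,p)//B3LYP-D3(BJ)/def2-SVP moves the barrier, counted from the reactant at its lowest located minimum, by 0.5 kcal/mol, which counts as about the same.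

Continuum models of solvent come last. Going from the gas phase to a conductor-like polarizable continuum model of acetonitrile at B3LYP-D3(BJ)/def2-SVP, in electronic energy, moves the barrier, counted from the reactant at its lowest located minimum, by 0.0 kcal/mol, which counts as about the same, and going from the gas phase to the SMD (solvation model based on density) continuum model of acetonitrile at B3LYP-D3(BJ)/def2-SVP, in electronic energy, moves the barrier, counted from the reactant at its lowest located minimum, by 0.4 kcal/mol, which counts as about the same. For the other solvent, going from the gas phase to a conductor-like polarizable continuum model of toluene at B3LYP-D3(BJ)/def2-SVP, in electronic energy, moves the barrier, counted from the reactant at its lowest located minimum, by 0.0 kcal/mol, which counts as about the same, and going from the gas phase to the SMD (solvation model based on density) continuum model of toluene at B3LYP-D3(BJ)/def2-SVP, in electronic energy, moves the barrier, counted from the reactant at its lowest located minimum, by 0.5 kcal/mol, which counts as about the same.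

The step ends in a reaction energy of 4.3 kcal/mol in electronic energy between the minima at the two ends of the path at ωB97M-V/def2-TZVP//B3LYP-D3(BJ)/def2-SVP in the gas phase. The path also carries a reaction energy of 6.0 kcal/mol in electronic energy between the minima at the two ends of the path at B3LYP-D3(BJ)/def2-SVP in the gas phase. The calculation also yields a reaction energy of 4.4 kcal/mol in electronic energy between the separate, relaxed molecules of the two sides at ωB97M-V/def2-TZVP//B3LYP-D3(BJ)/def2-SVP in the gas phase. The blind forecast of 4.0 kcal/mol for the reaction energy in electronic energy between the separate, relaxed molecules of the two sides at ωB97M-V/def2-TZVP//B3LYP-D3(BJ)/def2-SVP in the gas phase came out 0.4 kcal/mol too low, which counts as a hit.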